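In `C[O:3][C:5](C)(C)[C@H:2](O)[C:4]#N>>C[O:3][C@H:2](O)[C:5](C)(C)[C:4]#N`, C5-C4 forms, C2-O3 forms, C2-C4 breaks and C5-O3 breaks. Sorted by what happens to the bonds, this step stands with steps that start from one molecule, from two public data sets, recomputed at one level, in which likewise a carbon-carbon bond forms, a carbon-oxygen bond forms, a carbon-carbon bond breaks and a carbon-oxygen bond breaks. Membership goes by the changing bonds and by which of them share an atom, not by what else the molecule bears; the largest member has 10 non-hydrogen atoms.

What does the starting molecule hold at these atoms? C5 bears no hydrogen: its four neighbours are two methyl groups, the oxygen O3 of a methoxy group, and C2. C2 bears a hydrogen, a hydroxyl group, C5 and C4, the carbon of a cyano group, and it is drawn as a stereocentre. The molecule carries no formal charge.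

What do the lost links take away? C2 parts with the cyano group, and C5 parts with the methoxy group. Neither group leaves the molecule, and no second molecule takes part.

Which atoms react at the saddle point? C2, C4, C5 and O3 are the reacting atoms there, and they form a ring of four atoms.

What is new in the product? In `C[O:3][C@H:2](O)[C:5](C)(C)[C:4]#N` C5-C4 and C2-O3 are the new bonds. C5 now bears the cyano group and its two methyl groups, and C2 now bears the methoxy group, its hydrogen and its hydroxyl group.

One level throughout, B3LYP-D3(BJ)/def2-SVP, geometries and harmonic frequencies included; 298.15 K, an ideal gas at 1 atm; in this class one molecule passes through the saddle point; each barrier is taken from the minimum at the reactant end of the path. To reach a free energy of activation the electronic barrier is corrected for zero-point energy, for thermal enthalpy and, through minus the temperature times its change, for entropy. -4.7 kcal/mol: that is the correction of this step, whose barrier is 80.6 kcal/mol in electronic energy and 75.9 kcal/mol in free energy. In the 92 steps counted for this class the median correction is -4.9 kcal/mol, four in five from -6.5 kcal/mol to -2.4 kcal/mol; this step's correction lies inside that range. A margin of 2.5 kcal/mol around the electronic barrier less 4.9 kcal/mol took in at least four in five of these steps: keep it for a further step. Tried on this step: 80.6 kcal/mol with 4.9 kcal/mol taken off comes to 75.7 kcal/mol; the calculation gives 75.9 kcal/mol: 0.2 kcal/mol off, inside the margin.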